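Start with the ring of six reacting atoms at the saddle point of this step, and find it in the reaction as drawn: `CS/[CH:4]=[CH:1]/[CH:9]=[CH2:2].Fc1cc(F)cc([CH:6]=[O:5])c1>>CS[C@H:4]1[CH:1]=[CH:9][CH2:2][C@H:6](c2cc(F)cc(F)c2)[O:5]1`. Go round it with me: C4, C1, C9 and C2 come from the sulfur-bearing chain, then O5 and C6 come from the aldehyde. Where do the substituents stand? The methylthio group sits on C4, and the difluorophenyl ring sits on C6.

Which bonds must change to reach the product? C2-C6 forms, and C4-O5 forms. Inside the chain, C9-C1 rises to a double bond, C2-C9 drops to a single bond, and C1-C4 drops to a single bond. In the aldehyde, C6-O5 drops to a single bond. The step drawn here, read from left to right, is a hetero-Diels-Alder reaction of a diene with a heterodienophile.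

Where was this saddle point found? It and the minima on both sides were optimised at B3LYP-D3(BJ)/def2-SVP, in the gas phase, and every other level you meet here is a single point on those geometries. That leaves you with three open questions. How high is the barrier? How far do the other levels move it? What becomes of the reaction energy? Let me fix the convention now: what follows is electronic energy at B3LYP-D3(BJ)/def2-SVP in the gas phase, with each barrier counted from the separated molecules, wherever nothing else is named. The transition state computed for this step is the exo one; the endo one lies lower in energy.

Take the shifts now, one basis set after another. With B3LYP-D3(BJ)/def2-SVP as the reference, B3LYP-D3(BJ)/6-31G(d)//B3LYP-D3(BJ)/def2-SVP moves the barrier, counted from the separated molecules, by no more than 0.7 kcal/mol, in electronic energy in the gas phase: the two values count as about the same. Turn to the remaining level, and with B3LYP-D3(BJ)/def2-SVP as the reference, B3LYP-D3(BJ)/def2-TZVP//B3LYP-D3(BJ)/def2-SVP gives a barrier, counted from the separated molecules, that is 3.3 kcal/mol higher, in electronic energy in the gas phase.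

What are the barriers themselves? Here they are for this saddle point: with the saddle point and the minima on both sides kept as optimised at B3LYP-D3(BJ)/def2-SVP, the barrier in electronic energy above the separated molecules in the gas phase comes to 16.7 kcal/mol at B3LYP-D3(BJ)/def2-SVP, 16.0 kcal/mol at B3LYP-D3(BJ)/6-31G(d) and 20.0 kcal/mol at B3LYP-D3(BJ)/def2-TZVP.

Now look at the two ends of the step, with the diene and the aldehyde on one side and the ring on the other. For the step as drawn you find a -26.1 kcal/mol reaction energy in electronic energy between the separate, relaxed molecules of the two sides at B3LYP-D3(BJ)/def2-SVP in the gas phase. The next entry in our order is a -25.8 kcal/mol reaction energy in electronic energy between the separate, relaxed molecules of the two sides at B3LYP-D3(BJ)/6-31G(d)//B3LYP-D3(BJ)/def2-SVP in the gas phase. The final entry is a -18.8 kcal/mol reaction energy in electronic energy between the separate, relaxed molecules of the two sides at B3LYP-D3(BJ)/def2-TZVP//B3LYP-D3(BJ)/def2-SVP in the gas phase. Outside that comparison, ωB97M-V/def2-TZVP, which benchmarks usually find more accurate, gives this step a barrier of 20.7 kcal/mol and a reaction energy of -28.3 kcal/mol on the same geometries.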